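Two bonds have to be made in `Br[C:8]#[N+:1][O-:7].CN(Cc1ccccc1)[C:6]#[N:3]>>CN(Cc1ccccc1)[c:6]1[o:7][n:1][c:8](Br)[n:3]1`: C8-N3 and O7-C6. Nothing has to break outright as drawn. I read the left side. C8 carries the bromine and is joined to N1, and N1 carries O7. C6 and N3 are the cyano group, and C6 also carries the amine nitrogen with its methyl and benzyl groups. So C8 has to reach N3, O7 has to reach C6, and a ring closes. I count the ring in the product: C6, O7, N1, C8, N3, five atoms.

As drawn, from left to right, this step is a 1,3-dipolar cycloaddition of a nitrile oxide to a cyano group.

One saddle point stands between these two ends, and I want its height. But which height? Which kind of energy do I quote? From what zero? What happens to the number when I swap one kind of energy for another? What happens when the geometries stay and the level changes?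

I fix a convention. Here the level is ωB97M-V/def2-TZVP//B3LYP-D3(BJ)/def2-SVP in the gas phase, energies are told in electronic energy and a barrier is measured from the separated molecules, save where something else is named. I begin with the bare electronic energy, and the calculation finds a barrier of 10.5 kcal/mol above the separated molecules, in electronic energy at ωB97M-V/def2-TZVP//B3LYP-D3(BJ)/def2-SVP in the gas phase.

Now I walk through the kinds of energy, one at a time. Zero-point energy comes in next, and I get a barrier of 11.0 kcal/mol above the separated molecules, in electronic energy with zero-point energy at ωB97M-V/def2-TZVP//B3LYP-D3(BJ)/def2-SVP in the gas phase. The barrier, counted from the separated molecules, moves by 0.5 kcal/mol when electronic energy with zero-point energy takes the place of electronic energy at B3LYP-D3(BJ)/def2-SVP in the gas phase: the two values count as about the same. Enthalpy is my next stop, with a barrier of 10.4 kcal/mol above the separated molecules, in enthalpy at ωB97M-V/def2-TZVP//B3LYP-D3(BJ)/def2-SVP in the gas phase. The barrier, counted from the separated molecules, moves by 0.1 kcal/mol when enthalpy takes the place of electronic energy at B3LYP-D3(BJ)/def2-SVP in the gas phase: the two values count as about the same. Free energy is the next stop, and there I write down a barrier of 23.1 kcal/mol above the separated molecules, in free energy (harmonic, 1 atm) at ωB97M-V/def2-TZVP//B3LYP-D3(BJ)/def2-SVP in the gas phase. The barrier, counted from the separated molecules, rises by 12.6 kcal/mol when free energy (harmonic, 1 atm) takes the place of electronic energy at B3LYP-D3(BJ)/def2-SVP in the gas phase.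

Then the vibrations. The treatment of low modes after Grimme gives each vibration an entropy between that of a harmonic oscillator and that of a free rotor, closer to the rotor the softer the vibration, while zero-point energy and enthalpy stay harmonic. With that treatment I have a barrier of 23.4 kcal/mol above the separated molecules, in free energy (low modes after Grimme, 1 atm) at ωB97M-V/def2-TZVP//B3LYP-D3(BJ)/def2-SVP in the gas phase. The standard state is the last switch. I note a barrier of 21.2 kcal/mol above the separated molecules, in free energy (harmonic, 1 M) at ωB97M-V/def2-TZVP//B3LYP-D3(BJ)/def2-SVP in the gas phase. Beside it I set a barrier of 21.5 kcal/mol above the separated molecules, in free energy (low modes after Grimme, 1 M) at ωB97M-V/def2-TZVP//B3LYP-D3(BJ)/def2-SVP in the gas phase.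

Now I hold the geometries still and turn to the level. On the geometries optimised at B3LYP-D3(BJ)/def2-SVP, the saddle point's and those of the minima on both sides, the barrier in electronic energy above the separated molecules in the gas phase comes to 5.6 kcal/mol at B3LYP-D3(BJ)/def2-SVP, 6.4 kcal/mol at PBE0-D3(BJ)/def2-SVP, 13.2 kcal/mol at ωB97X-D/def2-TZVP and 10.5 kcal/mol at ωB97M-V/def2-TZVP. I compare each with the level of the geometries. From B3LYP-D3(BJ)/def2-SVP to PBE0-D3(BJ)/def2-SVP//B3LYP-D3(BJ)/def2-SVP the barrier, counted from the separated molecules, moves by 0.8 kcal/mol: the two values count as about the same; both barriers are in electronic energy in the gas phase. From B3LYP-D3(BJ)/def2-SVP to ωB97X-D/def2-TZVP//B3LYP-D3(BJ)/def2-SVP the barrier, counted from the separated molecules, rises by 7.6 kcal/mol; both barriers are in electronic energy in the gas phase.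

Now I look at where the step leads. I note a -61.9 kcal/mol reaction energy between the minima at the two ends of the path, in electronic energy at B3LYP-D3(BJ)/def2-SVP in the gas phase. The step ends with a -68.9 kcal/mol reaction energy between the minima at the two ends of the path, in electronic energy at ωB97M-V/def2-TZVP//B3LYP-D3(BJ)/def2-SVP in the gas phase.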